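`C[C:1]1(C)[O:6][CH:4]=[C:7]1C1OCCO1>>C[C:1](C)=[C:7](C1OCCO1)[CH:4]=[O:6]`

`CCC(=O)[C:7]1=[CH:4][O:6][C:1]1(C)C>>CCC(=O)[C:7]([CH:4]=[O:6])=[C:1](C)C`

As drawn, from left to right, either reaction is a four-electron ring opening of a 2H-oxete.

One thing differs between the two reactants: the group on C7, a 1,3-dioxolan-2-yl ring in the 1,3-dioxolan-2-yl member and a propanoyl group in the propanoyl member. Each reactant is built on a four-membered ring of three carbons and one oxygen, with one double bond inside it. Going round that ring: C1 carries two methyl groups and is bonded to O6, O6 is bonded to C4, C4 carries one hydrogen and is double-bonded to C7, and C7 closes back onto C1. In both reactions O6-C1 breaks and the ring opens; no bond forms as drawn. O6-C4 rises to a double bond, C7-C1 rises to a double bond, and C4-C7 drops to a single bond. The changed group is attached directly to C7, which is next to C1, one end of the breaking bond. Neither group has a bond that changes as drawn: the dioxolane ring stays closed and the propanoyl carbonyl stays in place. In each product, C4 and O6 form an aldehyde group on C7, and C7 is double-bonded to C1, which still carries its two methyl groups.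

A barrier means, for both members, the height above the reactant at its lowest located minimum; electronic energy and the level B3LYP-D3(BJ)/def2-SVP apply to every barrier here; two barriers that lie 1.0 kcal/mol or less apart count as too close to call; the energies in both media rest on the geometries optimised in the gas phase.

In the gas phase, the 1,3-dioxolan-2-yl member has a barrier of 23.1 kcal/mol and the propanoyl member one of 19.7 kcal/mol: the two lie 3.4 kcal/mol apart, and the propanoyl member has the lower barrier.

In a conductor-like polarizable continuum model of toluene the barrier is 22.1 kcal/mol for the 1,3-dioxolan-2-yl member and 18.7 kcal/mol for the propanoyl member; the gap is 3.4 kcal/mol, and the lower barrier is the propanoyl member's.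

Between the gas phase and the conductor-like model of toluene the two barriers move by -1.0 kcal/mol (the 1,3-dioxolan-2-yl member) and -1.0 kcal/mol (the propanoyl member): taken as the propanoyl member's barrier less the 1,3-dioxolan-2-yl member's, the gap is -3.4 kcal/mol before the change and after, the same to the tenth.

Among 368 counted pairs that 264 reactions of the class form, a single barrier moves by a median of 1.0 kcal/mol, the gap of a pair by a median of 0.2 kcal/mol, signs left aside; eight of ten gaps stay within 0.5 kcal/mol; where the gap is called in the gas phase, in 296 pairs, the order holds in the conductor-like model of toluene in 289, turns in none and is too close to call in 7; this pair is one of those counted.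

With a further pair of the class in view, the estimate of the gap in the conductor-like model of toluene is the gap in the gas phase, to within 0.5 kcal/mol in eight cases of ten; a single barrier is another matter: its median move, 1.0 kcal/mol, is at least twice the gap's, 0.2 kcal/mol; these numbers leave aside how near the continuum model comes to the truth.

This pair's own move of the gap, 0.0 kcal/mol, lies within the 0.5 kcal/mol that covers eight cases of ten; the order of the two holds, with the propanoyl member the lower in the gas phase as in the conductor-like model of toluene.

How often such an estimate holds was counted on some computed cases of the class; for further cases it may hold less often.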